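I start with what is drawn. `CC(C)/[CH:8]=[S+:2]/[O-:5]` has an isopropyl group on C8, and C8 is double-bonded to S2. S2 also carries O5, with the formal plus on S2 and the formal minus on O5. `FC(F)(F)[C:3]#[CH:4]` is an alkyne with two different ends. C3 bears the trifluoromethyl group. C4 bears a hydrogen. I take C8 and O5 as the two ends that will bond, with S2 staying between them. Each product is a five-membered ring with S2 bonded to O5.

That leaves a fork, because the alkyne can lie across in two ways. In one way, C8-C4 forms and O5-C3 forms, and the product is `CC(C)[C@@H:8]1[CH:4]=[C:3](C(F)(F)F)[O:5][S:2]1`. This is the substituted carbon at oxygen path. In the other way, C8-C3 forms and O5-C4 forms, and the product is `CC(C)[C@H:8]1[S:2][O:5][CH:4]=[C:3]1C(F)(F)F`. This is the substituted carbon at carbon path. Either way two bonds form, C8-S2 drops to a single bond, and the triple bond between C3 and C4 becomes a double bond.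

What would one expect from the structures alone? The forecaster reasoned that the trifluoromethyl group would draw electron density out of the triple bond. It reasoned that the alkyne would be a good acceptor with the larger lobe of its empty orbital on C4. The forecaster thought that the occupied orbital of the sulfur partner would have its larger lobe on O5. It reasoned that the best orbital match would put O5 onto C4 and C8 onto C3. It argued that the trifluoromethyl group would stabilise negative character developing at C3. The forecaster expected that the isopropyl and trifluoromethyl groups would end up as ring neighbours on that path. It judged that this would raise the barrier somewhat and that the electronic preference would stay in place. The forecaster expected that the substituted carbon at carbon path would have the lower barrier. It guessed a size for the gap too.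

For the energies, what follows is electronic energy at ωB97M-V/def2-TZVP on geometries from B3LYP-D3(BJ)/def2-SVP in the gas phase wherever nothing else is named, with each barrier counted from the separated molecules. The blind forecast that the substituted carbon at carbon path would have the lower barrier holds: the barrier in electronic energy above the separated molecules at ωB97M-V/def2-TZVP//B3LYP-D3(BJ)/def2-SVP in the gas phase on the substituted carbon at carbon path, 16.2 kcal/mol, is lower than that on the substituted carbon at oxygen path, 19.2 kcal/mol. On the size of the separation, the blind forecast of 2.0 kcal/mol for the gap by which the substituted carbon at carbon path would lie below the other, both barriers taken in electronic energy above the separated molecules at ωB97M-V/def2-TZVP//B3LYP-D3(BJ)/def2-SVP in the gas phase, came out 1.0 kcal/mol too small, which counts as a hit.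

I write the result down before going on. In the calculation, the substituted carbon at carbon path is favoured over the substituted carbon at oxygen path, of the paths computed. As a single number, the barrier in electronic energy above the separated molecules at ωB97M-V/def2-TZVP//B3LYP-D3(BJ)/def2-SVP in the gas phase of the substituted carbon at oxygen path lies 3.0 kcal/mol above that of the substituted carbon at carbon path.

Now I walk each path to its saddle point. I need one definition for that. By bond order is meant the Wiberg bond order in the IAO basis, at B3LYP-D3(BJ)/def2-SVP.

I take the substituted carbon at oxygen path now. The optimised structure has 2.23 Å for C8-C4 and 2.15 Å for O5-C3 at the transition state of the substituted carbon at oxygen path. C8-C4 has covered 32% of the way to its product bond order, and O5-C3 has covered 25% of the way to its product bond order.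

Now the other path. Its optimised structure has 2.35 Å for C8-C3 and 2.03 Å for O5-C4 at the transition state of the substituted carbon at carbon path. C8-C3 has covered 27% of the way to its product bond order, and O5-C4 has covered 30% of the way to its product bond order. How do the two new bonds stand against each other here? At the transition state of the substituted carbon at carbon path, O5-C4 and C8-C3 are about equally far along.

Where do these saddle points sit along the way from reactants to products? The transition state is early in both paths.

Next comes the second set of barriers. The barrier in electronic energy above the separated molecules at B3LYP-D3(BJ)/def2-SVP in the gas phase on the substituted carbon at carbon path, 5.0 kcal/mol, is lower than that on the substituted carbon at oxygen path, 9.2 kcal/mol.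

I end with the two rings themselves. The reaction energy in electronic energy between the separate, relaxed molecules of the two sides at ωB97M-V/def2-TZVP//B3LYP-D3(BJ)/def2-SVP in the gas phase on the substituted carbon at oxygen path, -57.6 kcal/mol, is higher than that on the substituted carbon at carbon path, -61.2 kcal/mol.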